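Start with the drawing: `Cl[C:5]1=[CH:7]C[CH:4]=[CH:2]1.FC(F)[CH:9]=[O:1]>>FC(F)[C@@H:9]1[C@H:7]2C[C@H:4]([CH:2]=[C:5]2Cl)[O:1]1`. The ring `Cl[C:5]1=[CH:7]C[CH:4]=[CH:2]1` is a five-membered carbocycle, and its diene runs C7, C5, C2, C4. The chlorine stands on C5, an inner carbon bonded to C7. The aldehyde `FC(F)[CH:9]=[O:1]` brings C9 and O1. Two bonds form, C7-C9 and C4-O1, while C9-O1, C5-C7 and C2-C4 drop to single bonds and C5-C2 rises to a double bond.

The one change is the group on C9, and C9 is an atom that gains a bond, so the variation sits directly on the reacting centre. In the difluoromethyl member, the carbon attached to C9 carries two fluorines. In the partner `C1COC([CH:9]=[O:1])O1`, that carbon carries two oxygens of a five-membered dioxolane ring.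

The forecaster reasoned that the two fluorines would drain electron density from the carbonyl and make C9 more positive. It reasoned that the oxygens of the dioxolane ring would pull less strongly and, mistakenly, that they could donate a little back; in fact a saturated carbon keeps their lone pairs out of conjugation with the carbonyl. The forecaster thought that the compact difluoromethyl group would approach the diene more easily than the dioxolane ring. The forecaster concluded that the difluoromethyl member would have the lower barrier by a moderate margin.

For the energies, the setting, unless another is named: electronic energy, ωB97M-V/def2-TZVP//B3LYP-D3(BJ)/def2-SVP, the gas phase, with a barrier measured from the separated molecules. The blind forecast that the difluoromethyl member would have the lower barrier holds: the barrier in electronic energy above the separated molecules at ωB97M-V/def2-TZVP//B3LYP-D3(BJ)/def2-SVP in the gas phase for the 1,3-dioxolan-2-yl member, 13.7 kcal/mol, is higher than that for the difluoromethyl member, 12.6 kcal/mol. On the size of the gap, the blind forecast of 3.0 kcal/mol for the gap by which the difluoromethyl member would lie below the other, both barriers taken in electronic energy above the separated molecules at ωB97M-V/def2-TZVP//B3LYP-D3(BJ)/def2-SVP in the gas phase, came out 1.9 kcal/mol too large, which counts as a hit. Keeping the pair in view, the barrier in electronic energy above the separated molecules at ωB97M-V/def2-TZVP//B3LYP-D3(BJ)/def2-SVP in the gas phase of the 1,3-dioxolan-2-yl member lies 1.1 kcal/mol above that of the difluoromethyl member.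

Now the transition states: in each member the reacting atoms form a ring of six atoms, and both are endo. The group stands on C9, so the bond to ask about now is C7-C9. The calculation has a C7-C9 distance of 1.95 Å at the transition state of the difluoromethyl member, and the other member comes with a C7-C9 distance of 1.92 Å at the transition state of the 1,3-dioxolan-2-yl member. O1 is the atom bonded to C9, and its new bond goes to C4. For this bond, C4-O1 at the transition state of the 1,3-dioxolan-2-yl member, 2.19 Å, is longer than that bond at the transition state of the difluoromethyl member, 2.15 Å.

Next, how far each bond has come. Bond orders are Wiberg bond orders in the IAO basis, at B3LYP-D3(BJ)/def2-SVP. At the transition state of the difluoromethyl member, C4-O1 is less advanced than C7-C9, and at the transition state of the 1,3-dioxolan-2-yl member, C4-O1 is less advanced than C7-C9. Across the pair, the two members are about the same in the mean share of their change in bond order that the two forming bonds have made and the synchronicity, all at the transition state. As for position along the path, the transition state is central in both members.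

Where the step ends: the products are `FC(F)[C@H:9]1[O:1][C@H:4]2[CH:2]=[C:5](Cl)[C@@H:7]1C2` and `Cl[C:5]1=[CH:2][C@@H:4]2C[C@H:7]1[C@H:9](C1OCCO1)[O:1]2`, each with a bridged ring holding O1 and the chlorine still on C5. Here the reaction energy in electronic energy between the separate, relaxed molecules of the two sides at ωB97M-V/def2-TZVP//B3LYP-D3(BJ)/def2-SVP in the gas phase for the 1,3-dioxolan-2-yl member, -16.5 kcal/mol, is higher than that for the difluoromethyl member, -19.1 kcal/mol.

One last check, at the level of the geometries: the barrier in electronic energy above the separated molecules at B3LYP-D3(BJ)/def2-SVP in the gas phase for the difluoromethyl member, 7.8 kcal/mol, and that for the 1,3-dioxolan-2-yl member, 8.6 kcal/mol, are about the same.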